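`CC[N:4]=[N+:8]=[N-:3].c1cc([C:9]#[CH:7])ccn1`

Let us start at the board with what sits on each reacting atom. N4 carries the ethyl group and is double-bonded to N8, the atom with the formal plus charge, and N8 is double-bonded in turn to N3, the end atom with the formal minus charge. On the other partner, C7 is the alkyne end and carries a hydrogen, while C9 carries the pyridine ring, joined through the ring carbon opposite the ring nitrogen. C7-C9 itself is drawn as a triple bond. The whole step, as we draw it, is `CC[N:4]=[N+:8]=[N-:3].c1cc([C:9]#[CH:7])ccn1>>CC[n:4]1[n:8][n:3][c:9](-c2ccncc2)[cH:7]1`.

As drawn, from left to right, this step is a 1,3-dipolar cycloaddition of an azide to an alkyne.

Reading across the arrow, two bonds form, N4-C7 and N3-C9. The pairing puts the nitrogen with the ethyl group on the carbon with the hydrogen, and the end nitrogen on the carbon with the pyridine ring. The right-hand side shows a five-membered ring made of N4, N8, N3, C9 and C7. In that ring C7 stands between N4 and C9, so the ethyl group and the pyridine ring sit on ring atoms joined through C7. N8 stays bonded to N4 and N3 and picks up no new partner. The formal charges of the left-hand side are gone on the right.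

Now we walk along the path from the reactant end to the product end. What follows is electronic energy at B3LYP-D3(BJ)/def2-SVP in the gas phase wherever nothing else is named, with each barrier counted from the complex of the two partners. By bond order is meant the Wiberg bond order in the IAO basis, by charge the IAO charge.

How high is the climb? In the calculation it comes out as a 19.3 kcal/mol barrier above the complex of the two partners, in electronic energy at B3LYP-D3(BJ)/def2-SVP in the gas phase. Right beside it stands a 22.9 kcal/mol barrier above the complex of the two partners, in electronic energy at ωB97M-V/def2-TZVP//B3LYP-D3(BJ)/def2-SVP in the gas phase.

Where on the path does the transition state lie? The transition state comes at 29% of the stretch of the path in which the bonds change.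

And how far have the two forming bonds come there? At the transition state the two forming bonds stand, on average, at 22% of their change in bond order; under 40% counts as early and over 60% as late, so it is early; the per cent of the stretch measures something else, the place on the way.

The path has a single stage.

The atoms to watch now are N4 and C7, with N3 and C9 beside them. At 51% of the stretch of the path in which the bonds change the electronic energy at B3LYP-D3(BJ)/def2-SVP in the gas phase is 10.5 kcal/mol above the complex of the two partners, with N4-C7 at 1.86 Å (bond order 0.65), N3-C9 at 2.04 Å (0.56).

We stay with N4-C7 and N3-C9 and walk on. At 98% of that stretch the energy is -53.4 kcal/mol, with N4-C7 at 1.41 Å (bond order 1.21), N3-C9 at 1.45 Å (1.21).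

From the point at 98% of that stretch the energy has 18.1 kcal/mol yet to fall to the minimum at the product end of the path. The calculation finds a reaction energy between the minima at the two ends of the path, in electronic energy at B3LYP-D3(BJ)/def2-SVP in the gas phase that comes to -71.5 kcal/mol.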